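The bonds to be made in `C[c:2]1[cH:7][cH:3]c(=O)o[cH:9]1.COB(OC)[C:5]#[CH:8]>>COB(OC)[C:5]1=[CH:8][C@H:3]2C(=O)O[C@@H:9]1[C:2](C)=[CH:7]2` are two, C3-C8 and C9-C5; none has to be broken outright, and four further bonds change only their order.

The step drawn here, read from left to right, is a Diels-Alder reaction of a 2-pyrone with an alkyne.

The pyrone, `C[c:2]1[cH:7][cH:3]c(=O)o[cH:9]1`, is a six-membered ring of five carbons and one oxygen, and its carbonyl carbon stands between that ring oxygen and C3. C3 bears one hydrogen and is joined to the carbonyl carbon and to C7. C9 bears one hydrogen and is joined to the ring oxygen and to C2. C2 carries the methyl group, and C7 carries one hydrogen. The alkyne, `[CH:8]#[C:5]B(OC)OC`, is terminal: C8 bears a hydrogen, and C5 bears a boron atom with two methoxy groups. As drawn, C8 goes to C3 and C5 goes to C9, so the boron-bearing carbon becomes bonded to the carbon that carries the ring oxygen. Reading the pyrone with double bonds at C3-C7 and C2-C9, each of these drops to a single bond, and C7-C2 rises to a double bond. C8-C5 drops from a triple to a double bond.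

The product, `COB(OC)[C:5]1=[CH:8][C@@H:3]2[CH:7]=[C:2](C)[C@H:9]1OC2=O`, is a bicyclic lactone with C3 and C9 as bridgeheads. Three bridges of two atoms each link them: C8 and C5, C7 and C2, and the carbonyl carbon with the ring oxygen. C3 and C9 each keep one hydrogen, C5 keeps the boron group, and C2 keeps the methyl group.

Both barriers are electronic energies in the gas phase, counted from the separated molecules, on geometries from B3LYP-D3(BJ)/def2-SVP. The barrier of this step: 24.8 kcal/mol at B3LYP/def2-SVP; 14.0 kcal/mol at B3LYP-D3(BJ)/def2-SVP; the move, -10.8 kcal/mol. Its class, 77 steps computed alike, has a median of -10.0 kcal/mol for that change, with eight of ten from -11.0 kcal/mol to -8.9 kcal/mol: this step lies inside that span. The barrier at B3LYP/def2-SVP with the class's median added came within 1.1 kcal/mol of the barrier at B3LYP-D3(BJ)/def2-SVP in eight of ten or more of these steps: allow for as much on a next step of the class. On this step itself 24.8 kcal/mol with the median added gives 14.8 kcal/mol, 0.8 kcal/mol from the 14.0 kcal/mol at B3LYP-D3(BJ)/def2-SVP: within that allowance; with nothing added the two barriers lie 10.8 kcal/mol apart; this step is itself among the 77 steps counted.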